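Look at `C[Si](C)(C)[c:9]1c(=O)o[cH:5][cH:8][cH:1]1.[CH:7]#[CH:2]>>C[Si](C)(C)[C@:9]12C(=O)O[C@H:5]([CH:8]=[CH:1]1)[CH:2]=[CH:7]2` and ask what C9, C7, C5 and C2 have to do. As drawn, from left to right, this step is a Diels-Alder reaction of a 2-pyrone with an alkyne.

Two bonds have to be made: C9-C7 and C5-C2. And which bonds have to be broken? None outright: every pair of atoms joined on the left stays joined on the right, and the remaining changes are changes of bond order.

What are the two molecules? The one on the left, `C[Si](C)(C)[c:9]1[cH:1][cH:8][cH:5]oc1=O`, is a six-membered ring of five carbons and one oxygen. Walk round it from C9: you meet an unlabelled carbonyl carbon, then the ring oxygen, then C5, C8 and C1, and C1 closes the ring back onto C9. The carbonyl carbon and the ring oxygen form an ester link inside the ring. Written with localised bonds, the ring has its double bonds at C9-C1 and C8-C5, with a single bond at C1-C8 between them.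

What sits at the reacting atoms? C9 carries the trimethylsilyl group and is bonded to the carbonyl carbon. C5 carries one hydrogen and is bonded to the ring oxygen. C1 and C8 carry one hydrogen each. The partner, `[CH:7]#[CH:2]`, is the bare alkyne: C7 and C2 share a triple bond and carry one hydrogen each.

Now the bond orders. C9-C1 drops to a single bond, and so does C8-C5. C1-C8 rises to a double bond. The triple bond C7-C2 becomes a double bond.

What is new in the product, `C[Si](C)(C)[C@:9]12[CH:1]=[CH:8][C@H:5]([CH:2]=[CH:7]1)OC2=O`? C9 and C5 are now bridgeheads, linked by three bridges of two atoms each: C1 with C8, C7 with C2, and the ester link.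

B3LYP-D3(BJ)/def2-SVP for energies, geometries and harmonic frequencies alike, ideal gases at 298.15 K and 1 atm each; in this class two molecules meet at the saddle point, and barriers count from the separated molecules. A Gibbs free energy of activation adds to the electronic barrier the changes in zero-point energy, thermal enthalpy and, times minus the temperature, entropy. 19.4 kcal/mol in electronic energy, 31.1 kcal/mol in free energy: a correction of +11.7 kcal/mol. Two molecules become one unit at the saddle point, so free motion turns into vibration: the entropy term alone comes to +11.8 kcal/mol. 157 reactions counted for the class: a median correction of +13.5 kcal/mol, four in five between +12.4 kcal/mol and +14.8 kcal/mol; here it lies under that range. Adding 13.5 kcal/mol to the electronic barrier of each of these reactions gave the one in free energy to within 1.3 kcal/mol in at least four cases in five: the margin to keep. Here: 19.4 kcal/mol plus 13.5 kcal/mol makes 32.9 kcal/mol, against 31.1 kcal/mol computed: 1.8 kcal/mol apart, outside the margin.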